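The question is how high the barriers are for loss of carbon dioxide from `N#CC[C@H:3]1[CH:1]=[CH:5][CH2:9][O:6][C:8]1=O` to the Z-alkene and from `N#CC[C@@H]1C=CCOC1=O` to the E-alkene, and what can be said about the two transition states.

Start with the groups on the reacting atoms. Both reactants are the same ring, drawn with opposite configuration at C3, and the labels read the same in each, as in `N#CC[C@H:3]1[CH:1]=[CH:5][CH2:9][O:6][C:8]1=O`. The reactants as drawn are mirror images, and either enantiomer can take either path. C3 is a ring carbon bearing one hydrogen and the cyanomethyl group, with the cyano group at the end of that side chain. Next to C3 stand C8, the carbonyl carbon of the ring ester, and C1, one end of the ring double bond. The other end of that double bond is C5, which is joined to the methylene carbon C9. C9 in turn is joined to the ring oxygen O6, and O6 is joined to C8. The ring as drawn has six atoms.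

Both paths change the same bonds. C3-C8 breaks and C9-O6 breaks. C3-C1 rises to a double bond, C5-C9 rises to a double bond and O6-C8 rises to a double bond, while C1-C5 drops to a single bond. Written out with labels, the two reactions are `N#CC[C@H:3]1[CH:1]=[CH:5][CH2:9][O:6][C:8]1=O>>N#CC/[CH:3]=[CH:1]\[CH:5]=[CH2:9].O=[C:8]=[O:6]` and `N#CC[C@@H:3]1[CH:1]=[CH:5][CH2:9][O:6][C:8]1=O>>N#CC/[CH:3]=[CH:1]/[CH:5]=[CH2:9].O=[C:8]=[O:6]`. The paths differ only in the geometry at the new double bond C3-C1: the cyanomethyl group and C5 stand cis across it on the Z-alkene path and trans across it on the E-alkene path.

The forecaster pictured C3 flattening as the ring opens. On the Z-alkene path the cyanomethyl group was expected to take a pseudo-axial position close to the departing carbon dioxide and, mistakenly, to the hydrogen on C5, which in this ring points away from that group. The forecaster reasoned that this position would suffer eclipsing as the ring opens. On the E-alkene path the chain should stay extended and the group should stay pseudo-equatorial. The forecaster argued that the cyano group would act on both paths nearly equally through induction. The forecaster expected that the E-alkene path would have the lower barrier. The forecaster judged that the gap would be the one typical of a pseudo-equatorial against a pseudo-axial choice for a small alkyl-type substituent.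

Energies are given in electronic energy at ωB97M-V/def2-TZVP//B3LYP-D3(BJ)/def2-SVP in the gas phase, unless something else is named, and a barrier is counted from the reactant at its lowest located minimum. Turning to the barriers of the two paths, the blind forecast that the E-alkene path would have the lower barrier holds: the barrier in electronic energy above the reactant at its lowest located minimum at ωB97M-V/def2-TZVP//B3LYP-D3(BJ)/def2-SVP in the gas phase on the Z-alkene path, 52.3 kcal/mol, is higher than that on the E-alkene path, 44.1 kcal/mol. The blind forecast of 2.0 kcal/mol for the gap by which the E-alkene path would lie below the other, both barriers taken in electronic energy above the reactant at its lowest located minimum at ωB97M-V/def2-TZVP//B3LYP-D3(BJ)/def2-SVP in the gas phase, came out 6.2 kcal/mol too small.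

Comparing the two transition states from the common zero, the calculation has it that the barrier in electronic energy above the reactant at its lowest located minimum at ωB97M-V/def2-TZVP//B3LYP-D3(BJ)/def2-SVP in the gas phase of the Z-alkene path lies 8.2 kcal/mol above that of the E-alkene path. On these numbers, the E-alkene path is favoured over the Z-alkene path, of the paths computed.

Bond orders are Wiberg bond orders in the IAO basis and charges are IAO charges, at B3LYP-D3(BJ)/def2-SVP. The question then is how far the two breaking bonds have come at each transition state. The transition state is central in both paths. Of the two breaking bonds, C9-O6 is further along than C3-C8 at the E-alkene transition state, and C9-O6 is further along than C3-C8 at the Z-alkene transition state. Setting the two transition states side by side, the two paths are about the same in the mean share of their change in bond order that the two breaking bonds have made, the charge on C3, the charge on C9, the charge on O6, the charge on C8 and the synchronicity, all at the transition state.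

Carbon dioxide stands on both product sides, and the two dienes differ only at C3-C1. For the energy of the two sides, the reaction energy in electronic energy between the separate, relaxed molecules of the two sides at ωB97M-V/def2-TZVP//B3LYP-D3(BJ)/def2-SVP in the gas phase on the Z-alkene path, 2.0 kcal/mol, is higher than that on the E-alkene path, -0.2 kcal/mol. Finally, the method used for the geometries gives a second pair of barriers: the barrier in electronic energy above the reactant at its lowest located minimum at B3LYP-D3(BJ)/def2-SVP in the gas phase on the Z-alkene path, 46.8 kcal/mol, is higher than that on the E-alkene path, 38.9 kcal/mol.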